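`CC(C)[C:5]#[N+:4][O-:6].CO[C:2]#[CH:9]>>CO[c:2]1[c:5](C(C)C)[n:4][o:6][cH:9]1`

`C[Si](C)(C)[C:5]#[N+:4][O-:6].CO[C:2]#[CH:9]>>CO[c:2]1[c:5]([Si](C)(C)C)[n:4][o:6][cH:9]1`

Read from left to right, both reactions drawn here are of one class: each is a 1,3-dipolar cycloaddition of a nitrile oxide to an alkyne.

One group is all that changes between the two structures: the isopropyl member carries an isopropyl group on C5 of the nitrile oxide, and the trimethylsilyl member carries a trimethylsilyl group on that carbon. In the isopropyl member the group is attached through a carbon bearing two methyl groups; in the trimethylsilyl member it is attached through a silicon bearing three methyl groups. C5 is itself a reacting atom, one that gains a bond, and the group stands directly on it.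

The rest is common to both reactions. The nitrile oxide is a chain of three atoms: C5 is triple-bonded to N4, which has a formal plus charge, and N4 is bonded to O6, which has a formal minus charge. The partner is an alkyne with a methoxy group on C2 and a hydrogen on C9. Two bonds form, C5-C2 and O6-C9, and no bond is drawn as breaking. C5-N4 and C2-C9, both triple bonds in the reactants, stand as ring bonds in the products. Each product is an isoxazole, a five-membered ring running O6, N4, C5, C2, C9 and back to O6. C2 keeps its methoxy group and C9 its hydrogen, and C5 lies between N4 and C2.

Both media use one set of geometries, optimised in the gas phase; both members' barriers are counted from the separated molecules; the numbers compared are electronic energies at B3LYP-D3(BJ)/def2-SVP; which barrier is the lower is said only for gaps over 1.0 kcal/mol. The barriers in the gas phase are 9.8 kcal/mol for the isopropyl member and 14.2 kcal/mol for the trimethylsilyl member: the isopropyl member has the lower barrier, by 4.4 kcal/mol. In a conductor-like polarizable continuum model of acetonitrile one finds a barrier of 12.8 kcal/mol for the isopropyl member and of 16.7 kcal/mol for the trimethylsilyl member: the isopropyl member has the lower barrier, by 3.9 kcal/mol. The change from the gas phase to the conductor-like model of acetonitrile moves the isopropyl member's barrier by +3.0 kcal/mol and the trimethylsilyl member's by +2.5 kcal/mol; the gap, the trimethylsilyl member's barrier less the isopropyl member's, goes from +4.4 kcal/mol to +3.9 kcal/mol: a move of 0.5 kcal/mol. Among 182 counted pairs that 139 reactions of the class form, the median size of a barrier's move is 2.0 kcal/mol, that of a gap's move 0.3 kcal/mol; 0.9 kcal/mol or less is the move of eight gaps in ten; counted over the 99 pairs whose gap is called in the gas phase: the same order in the conductor-like model of acetonitrile in 86, the other order in none, too close to call in 13; the count takes in this pair too. Where a further pair of the class comes in, what the gap is in the gas phase serves as the estimate in the conductor-like model of acetonitrile, and eight of ten stay within 0.9 kcal/mol of that; a barrier by itself moves by 2.0 kcal/mol in the median, at least twice as far as a gap (0.3 kcal/mol); how true the continuum model is lies outside these numbers. For this pair the gap's move is 0.5 kcal/mol: within the 0.9 kcal/mol that covers eight cases of ten; the isopropyl member has the lower barrier in the gas phase and in the conductor-like model of acetonitrile alike: the order holds.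

How often such an estimate holds was counted on some computed cases of the class; for further cases it may hold less often.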